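How do I read this step from its structures, and how far does its barrier depend on the kind of calculation?

Start with the drawing, which holds every atom you need: `CC[C@@H:3](CC#N)[C:1](=O)[CH:6]=[N+:5]=[N-:8]>>CC[C@@H:3](CC#N)[CH:6]=[C:1]=O.[N:5]#[N:8]`. As drawn, from left to right, this step is a Wolff rearrangement.

The reactant is a ketone with a diazo group on one side of its carbonyl and a branched alkyl carbon on the other. The carbonyl carbon C1 carries its oxygen and has two carbon neighbours, C3 and C6. C3 is a stereocentre: besides C1 it bears a hydrogen, an ethyl group and a methylene that carries the cyano group. C6 bears one hydrogen and the diazo nitrogen N5, and N5 is joined to the terminal nitrogen N8. As drawn, N5 has a formal positive charge and N8 a formal negative one, and the molecule is neutral overall. The drawing holds no ring.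

Now follow the labels across the arrow. One bond forms and two break. C6-N5 breaks, which releases N5 and N8 as dinitrogen, and N5-N8 rises from a double to a triple bond. C3-C1 breaks and C3-C6 forms, so C3, with its hydrogen, ethyl group and cyano-bearing methylene, has exchanged its neighbour C1 for C6. C1-C6 rises to a double bond. The organic product is a ketene: C1 now bears the oxygen and C6, with a double bond to each, while C6 bears its hydrogen and C3. The labelled drawing carries the same stereo mark at C3 on both sides, with C6 standing where C1 stood.

The geometries come from B3LYP-D3(BJ)/def2-SVP; the barriers, electronic energies in the gas phase, count from the reactant at its lowest located minimum. This step's barrier reads 48.7 kcal/mol at B3LYP/def2-SVP and 48.3 kcal/mol at B3LYP-D3(BJ)/def2-SVP, a move by -0.4 kcal/mol. The class's own record, 101 steps computed alike: a median move of 0.0 kcal/mol, eight of ten from -0.7 kcal/mol to +0.8 kcal/mol: this step lies inside that span. Between B3LYP/def2-SVP and B3LYP-D3(BJ)/def2-SVP the class's median move is small, 0.0 kcal/mol: on a next step of this class computed alike it is the allowance that counts: 0.8 kcal/mol around the barrier at B3LYP/def2-SVP with the median added, as in eight of ten or more of these steps. For this step the sum is 48.7 kcal/mol and the barrier at B3LYP-D3(BJ)/def2-SVP 48.3 kcal/mol: 0.4 kcal/mol apart, within the allowance; without the median added the miss is 0.4 kcal/mol; this step is one of the 101 steps counted. This step's barrier is better taken from ωB97M-V/def2-TZVP, which on the same geometries gives 38.6 kcal/mol.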